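Bonds to make and break, on the drawing `C[C:4](=[CH2:9])[CH-:5][N+:3](c1ccc(Br)cc1)=[CH2:6]>>C[C:4]1=[CH:5][N:3](c2ccc(Br)cc2)[CH2:6][CH2:9]1`: C6 and C9 join in the new bond C6-C9, N3-C6 drops to a single bond, C4-C9 drops to a single bond, and C5-C4 rises to a double bond, while no pair of bonded atoms comes apart. The starting molecule is an open chain of five heavy atoms, C9, C4, C5, N3 and C6, with two formal charges on it. N3 bears the positive charge and a bromophenyl group, with the bromine para to nitrogen, and its double bond runs to C6. C5, between N3 and C4, bears one hydrogen and the negative charge. C4 holds a methyl group and a double bond to C9. C6 and C9 are the two ends of the chain, each a methylene carbon. The product is a neutral ring of five atoms, with N3 now a ring nitrogen carrying three single bonds, C6 and C9 now ring methylene carbons, and C4 and C5 the two carbons of the ring's double bond.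

49 reactions that we have computed ourselves make up a card (a summary in numbers, counted over reactions of one class) of this reaction's class: each is, as drawn, a 1,5-electrocyclisation of a C-vinyl azomethine ylide; all of them start from an N-methyl azomethine ylide with a CH2 end and a 1-substituted vinyl group on its other carbon, or an azomethine ylide with a CH2 end and a prop-1-en-2-yl group on its other carbon and a carbon group on nitrogen. Energies are electronic energies at ωB97M-V/def2-TZVP//B3LYP-D3(BJ)/def2-SVP in the gas phase; a barrier counts from the minimum at the reactant end of the path. 8.8 kcal/mol is the card's median barrier, and 7.5 kcal/mol to 10.5 kcal/mol holds eight of ten of its barriers. On its own members, one left out at a time, the card's estimate errs by 1.0 kcal/mol on the mean and stays within two kcal/mol for 88% of them. Left out in its turn, this reaction is given 8.8 kcal/mol. This reaction's own calculation finds a barrier of 8.1 kcal/mol. This reaction's barrier falls inside the span of eight of ten of the card's barriers. Estimate and calculation lie 0.7 kcal/mol apart, the estimate too high; on the mean the card errs by 1.0 kcal/mol, so this miss is the smaller. At the saddle point, for C6-C9 the card's middle eight tenths run from 2.43 Å to 2.54 Å, the card's estimate is 2.50 Å, the calculated length 2.52 Å.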